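The bonds to account for are those of `Br[c:7]1[cH:6][cH:2]o[cH:3]1.CCC(=O)/[CH:9]=[CH:1]\C>>CCC(=O)[C@H:9]1[C@H:3]2O[C@H:2]([CH:6]=[C:7]2Br)[C@H:1]1C`. C2-C1 forms and C3-C9 forms, and these two new bonds join the two molecules. C1-C9 drops to a single bond, C2-C6 drops to a single bond, C7-C3 drops to a single bond, and C6-C7 rises to a double bond. The product carries an oxygen bridge between C2 and C3, the bromine on C7, the propanoyl group on C9 and the methyl group on C1. As drawn, from left to right, this step is a Diels-Alder reaction. At the transition state the reacting atoms form a ring of six atoms, and the arrangement is exo.

What has to be known before anyone speaks of the barrier of this step? Which energy is meant, for a start. And what becomes of the number when each further term enters?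

The convention comes next: what follows is electronic energy at ωB97M-V/def2-TZVP on geometries from B3LYP-D3(BJ)/def2-SVP in the gas phase, with each barrier counted from the separated molecules, wherever nothing else is named. The saddle point has a barrier that comes to 19.5 kcal/mol in electronic energy above the separated molecules at ωB97M-V/def2-TZVP//B3LYP-D3(BJ)/def2-SVP in the gas phase.

A sceptic asks what that bare electronic number leaves out. Zero-point energy comes next, and the calculation finds a barrier that comes to 21.0 kcal/mol in electronic energy with zero-point energy above the separated molecules at ωB97M-V/def2-TZVP//B3LYP-D3(BJ)/def2-SVP in the gas phase. Enthalpy is the next term to test, and here the step shows a barrier that comes to 20.4 kcal/mol in enthalpy above the separated molecules at ωB97M-V/def2-TZVP//B3LYP-D3(BJ)/def2-SVP in the gas phase. Free energy is the kind still open, and the step carries a barrier that comes to 34.7 kcal/mol in free energy (harmonic, 1 atm) above the separated molecules at ωB97M-V/def2-TZVP//B3LYP-D3(BJ)/def2-SVP in the gas phase. How large is that move when both numbers come from the method that made the geometries? At B3LYP-D3(BJ)/def2-SVP in the gas phase, free energy (harmonic, 1 atm) in place of electronic energy raises the barrier, counted from the separated molecules, by 15.2 kcal/mol.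

The vibrations themselves still need a question, since free energy depends on how the soft ones are treated. The treatment of low modes after Grimme gives each vibration an entropy between that of a harmonic oscillator and that of a free rotor, the closer to the rotor the softer the vibration, and leaves zero-point energy and enthalpy harmonic. With that treatment the computed step has a barrier that comes to 35.3 kcal/mol in free energy (low modes after Grimme, 1 atm) above the separated molecules at ωB97M-V/def2-TZVP//B3LYP-D3(BJ)/def2-SVP in the gas phase.

One choice remains to be examined, the standard state. Harmonic modes now give a barrier that comes to 32.8 kcal/mol in free energy (harmonic, 1 M) above the separated molecules at ωB97M-V/def2-TZVP//B3LYP-D3(BJ)/def2-SVP in the gas phase. The treatment after Grimme gives a barrier that comes to 33.4 kcal/mol in free energy (low modes after Grimme, 1 M) above the separated molecules at ωB97M-V/def2-TZVP//B3LYP-D3(BJ)/def2-SVP in the gas phase.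

Where does the step lead? The same step shows a reaction energy of -1.0 kcal/mol in electronic energy between the minima at the two ends of the path at B3LYP-D3(BJ)/def2-SVP in the gas phase. The step has a reaction energy of -8.6 kcal/mol in electronic energy between the minima at the two ends of the path at ωB97M-V/def2-TZVP//B3LYP-D3(BJ)/def2-SVP in the gas phase.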